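Look at what sits on the reacting atoms in this reaction: `COc1ccc(/[C:2](C)=[S+:1]/[O-:5])cc1.FC(F)(F)[C:7]#[CH:9]>>COc1ccc([C@:2]2(C)[S:1][O:5][C:7](C(F)(F)F)=[CH:9]2)cc1`. C2 carries a methyl group and a para-methoxyphenyl ring, and it is doubly bonded to S1, which bears O5. On the alkyne, C7 carries the trifluoromethyl group and C9 carries the hydrogen. As drawn, from left to right, this step is a 1,3-dipolar cycloaddition of a sulfine (a thiocarbonyl oxide) to an alkyne. Which bonds change? C2-C9 and O5-C7 form, C2-S1 drops to a single bond, and C9-C7 drops to a double bond. You can count the ring in the product as drawn: it has five atoms.

How high might the climb be? The forecaster reasoned that the aryl and methyl groups on C2 would hamper the approach of the alkyne. It expected the aryl conjugation to be partly given up at the transition state. Against that, the forecaster argued that an electron-poor alkyne would pair well with an electron-rich C2. The forecaster thought that a lead for C2-C9 in bond formation would lower the barrier further.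

And how much energy should come out at the end? The forecaster reasoned that two new single bonds would outweigh the weak alkyne pi bonding given up. It expected the weak sulfur-oxygen single bond of the product to pay some of that back. It expected the lost conjugation of the aryl ring to cost energy as well.

Turn to the calculation, where barriers are counted from the separated molecules; unless something else is named they are given in electronic energy, in the gas phase, at ωB97M-V/def2-TZVP//B3LYP-D3(BJ)/def2-SVP. The saddle point stands at a barrier of 18.5 kcal/mol in electronic energy above the separated molecules at ωB97M-V/def2-TZVP//B3LYP-D3(BJ)/def2-SVP in the gas phase. The blind forecast of 22.0 kcal/mol for the barrier in electronic energy above the separated molecules at ωB97M-V/def2-TZVP//B3LYP-D3(BJ)/def2-SVP in the gas phase came out 3.5 kcal/mol too high.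

Now walk through the kinds of energy, one at a time. Next in line is a barrier of 19.3 kcal/mol in electronic energy with zero-point energy above the separated molecules at ωB97M-V/def2-TZVP//B3LYP-D3(BJ)/def2-SVP in the gas phase. The enthalpy of activation is the heat needed at constant pressure to go from the separated molecules to the saddle point. Here that is a barrier of 18.9 kcal/mol in enthalpy above the separated molecules at ωB97M-V/def2-TZVP//B3LYP-D3(BJ)/def2-SVP in the gas phase. What about free energy? The calculation gives a barrier of 31.9 kcal/mol in free energy (harmonic, 1 atm) above the separated molecules at ωB97M-V/def2-TZVP//B3LYP-D3(BJ)/def2-SVP in the gas phase. Change the treatment of the low modes and you arrive at a barrier of 33.0 kcal/mol in free energy (low modes after Grimme, 1 atm) above the separated molecules at ωB97M-V/def2-TZVP//B3LYP-D3(BJ)/def2-SVP in the gas phase. The standard state comes last. The harmonic route leads to a barrier of 30.0 kcal/mol in free energy (harmonic, 1 M) above the separated molecules at ωB97M-V/def2-TZVP//B3LYP-D3(BJ)/def2-SVP in the gas phase. The route with the treated low modes leads to a barrier of 31.1 kcal/mol in free energy (low modes after Grimme, 1 M) above the separated molecules at ωB97M-V/def2-TZVP//B3LYP-D3(BJ)/def2-SVP in the gas phase.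

Where does the step lead? The step has a reaction energy in electronic energy between the minima at the two ends of the path at ωB97M-V/def2-TZVP//B3LYP-D3(BJ)/def2-SVP in the gas phase that comes to -47.7 kcal/mol. It also has a reaction energy in electronic energy between the minima at the two ends of the path at B3LYP-D3(BJ)/def2-SVP in the gas phase that comes to -54.0 kcal/mol. The two sides show a reaction energy in electronic energy between the separate, relaxed molecules of the two sides at ωB97M-V/def2-TZVP//B3LYP-D3(BJ)/def2-SVP in the gas phase that comes to -51.5 kcal/mol. The blind forecast of -38.0 kcal/mol for the reaction energy in electronic energy between the separate, relaxed molecules of the two sides at ωB97M-V/def2-TZVP//B3LYP-D3(BJ)/def2-SVP in the gas phase came out 13.5 kcal/mol too high.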